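On seeing `C[NH:3][CH2:5][N:9](C)[N:2]=O`, the forecaster pictured a fragmentation in which everything happens in one cyclic event. As drawn, the amine nitrogen N3 carries the hydrogen H3 and is joined through the methylene carbon C5 to N9, which bears a methyl group and the nitroso nitrogen N2. The products are the imine `C[N:3]=[CH2:5]` and its partner `C/[N:9]=[NH+:2]\[O-]`. To get there, N2-H3 forms, N3-H3 breaks and C5-N9 breaks, and the reacting atoms H3, N3, C5, N9 and N2 close a ring of five.

The forecaster reasoned that delivery of the hydrogen to N2 keeps this ring small. It reasoned that such a ring would force a bent arrangement on the moving hydrogen, and that the barrier should therefore be raised. The forecaster judged the products to be less stable than the starting molecule, since one fragment would be a charge-separated tautomer and the other an unconjugated imine. The forecaster concluded that the transition state should lie late. The breaking carbon-nitrogen bond was expected to be stretched a good way toward rupture. The hydrogen was expected to sit closer to N2 than to N3, with the new bond to nitrogen only somewhat stretched beyond its final length.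

The geometry of the saddle point comes first. For the carbon-nitrogen bond the calculation gives C5-N9 at 1.47 Å at the reactant end of the path and C5-N9 at 2.30 Å at the transition state. On this distance, the forecast of 2.05 Å for C5-N9 was 0.25 Å too short. The hydrogen is the next question. It leaves from N3-H3 at 1.02 Å at the reactant end of the path, and the bond that receives it ends as N2-H3 at 1.06 Å at the product end of the path. At the saddle point the calculation gives N2-H3 at 1.49 Å at the transition state. On this distance, the forecast of 1.20 Å for N2-H3 was 0.29 Å too short. As for the two partners of the hydrogen, N3-H3 at the transition state, 1.16 Å, is shorter than N2-H3, 1.49 Å. The forecast that the hydrogen would sit closer to N2 than to N3 does not hold.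

How far each bond has come is a matter of bond orders; charges are IAO charges and bond orders are Wiberg bond orders in the IAO basis, at B3LYP-D3(BJ)/def2-SVP. The calculation gives a bond order of 0.24 for C5-N9 at the transition state, beside a bond order of 0.57 for N3-H3 and a bond order of 0.30 for N2-H3. The imine bond in the making shows a bond order of 1.62 for C5-N3. Expressed as progress, C5-N9 has covered 75% of the way to its product bond order, while N3-H3 has covered 43% of the way to its product bond order. For the receiving nitrogen, N2-H3 has covered 41% of the way to its product bond order. As for the sequence, along the path C5-N9 changes before N2-H3, and along the path N3-H3 and N2-H3 change together. The path has a single stage. The charges come next: on the nitrosamine side the calculation gives a charge of -0.06 e on N9 at the reactant end of the path and a charge of -0.26 e on N9 at the transition state. On the imine side it gives a charge of -0.38 e on N3 at the reactant end of the path and a charge of -0.24 e on N3 at the transition state. For the whole set of bonds, on average the three forming and breaking bonds stand at 53% of their change in bond order. On the position of the saddle point along the path, the blind forecast that the transition state would be late does not hold: this is a central transition state.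

The height of the saddle point remains. For what follows, energies are given in electronic energy at M06-2X/def2-TZVP//B3LYP-D3(BJ)/def2-SVP in the gas phase, unless something else is named, and a barrier is counted from the minimum at the reactant end of the path. The two ends of the path are separated by a reaction energy of 20.5 kcal/mol in electronic energy between the minima at the two ends of the path at M06-2X/def2-TZVP//B3LYP-D3(BJ)/def2-SVP in the gas phase. For the climb itself the calculation gives a barrier of 44.3 kcal/mol in electronic energy above the minimum at the reactant end of the path at M06-2X/def2-TZVP//B3LYP-D3(BJ)/def2-SVP in the gas phase. On this height, the blind forecast of 42.0 kcal/mol for the barrier in electronic energy above the minimum at the reactant end of the path at M06-2X/def2-TZVP//B3LYP-D3(BJ)/def2-SVP in the gas phase was 2.3 kcal/mol too low.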